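`CC(C)[C:2](C)=[C:7]=O.CCC[CH:5]=[O:3]>>CCC[C@H:5]1[C@@:2](C)(C(C)C)[C:7](=O)[O:3]1`

`CO[C:2](C)=[C:7]=O.CCC[CH:5]=[O:3]>>CCC[C@@H:5]1[C@:2](C)(OC)[C:7](=O)[O:3]1`

Read from left to right, both reactions drawn here are of one class: each is a [2+2] cycloaddition of a ketene with a carbonyl compound to a beta-lactone.

The single change between the two structures lies on C2 of the ketene: the isopropyl member carries an isopropyl group there, attached through its central carbon, and the methoxy member carries a methoxy group, attached through its oxygen. This changed group therefore stands directly on a reacting atom. In both members, C2 also bears a methyl group and is double-bonded to C7, which is in turn double-bonded to its own oxygen. The partner in both is butanal, an aldehyde whose carbonyl carbon C5 bears a propyl chain and one hydrogen and is double-bonded to O3. Two bonds form: C2-C5 joins the substituted ketene carbon to the aldehyde carbon, and C7-O3 joins the ketene carbonyl carbon to the aldehyde oxygen. C2-C7 drops to a single bond, and C5-O3 drops to a single bond. Each product is a beta-lactone with a four-membered ring. The ring runs from C2 through C7 and O3 to C5 and back to C2. In it, C7 is the lactone carbonyl carbon, C5 carries the propyl chain and one hydrogen, and C2 carries the methyl group and the changed group.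

Both levels use one set of geometries, optimised at B3LYP-D3(BJ)/def2-SVP; every barrier below is an electronic energy in the gas phase; either member's barrier starts from the separated molecules; at 1.0 kcal/mol or less a gap counts as too close to call.

At M06-2X/def2-TZVP the barrier is 27.3 kcal/mol for the isopropyl member and 17.3 kcal/mol for the methoxy member, a gap of 10.0 kcal/mol with the methoxy member as the lower.

For the isopropyl member the barrier at ωB97M-V/def2-TZVP is 26.2 kcal/mol, for the methoxy member it is 16.1 kcal/mol; between the two lies a gap of 10.1 kcal/mol, the methoxy member being the lower.

Set against M06-2X/def2-TZVP, ωB97M-V/def2-TZVP moves the isopropyl member's barrier by -1.1 kcal/mol and the methoxy member's by -1.2 kcal/mol; the methoxy member's barrier less the isopropyl member's makes a gap of -10.0 kcal/mol before the change and of -10.1 kcal/mol after, a move of 0.1 kcal/mol.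

Among 461 counted pairs that 357 reactions of the class form, 1.0 kcal/mol is the median size of a barrier's move and 0.2 kcal/mol that of a gap's; eight of ten gaps move by 0.6 kcal/mol or less; counted over the 335 pairs whose gap is called at M06-2X/def2-TZVP: the same order at ωB97M-V/def2-TZVP in 322, the other order in none, too close to call in 13; this pair is among those counted.

When a further pair of the class is taken up, the gap at M06-2X/def2-TZVP carries over to ωB97M-V/def2-TZVP as it is, within 0.6 kcal/mol in eight cases of ten; a single barrier is another matter: its median move, 1.0 kcal/mol, is at least twice the gap's, 0.2 kcal/mol; these numbers are on the change of level alone, not on how true either level is.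

The gap of this pair moves by 0.1 kcal/mol, which lies within the 0.6 kcal/mol that covers eight cases of ten; and the order stands: the lower barrier is the methoxy member's at M06-2X/def2-TZVP and at ωB97M-V/def2-TZVP.

How often such an estimate holds was counted on some computed cases of the class; for further cases it may hold less often.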